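The groups at the reacting atoms can be read straight from the step as drawn, `C[CH2:9][CH2:7][NH:1][CH:5](N)NN>>NN[C:5](=[NH2+])[NH:1][CH2-:7].C[CH3:9]`. Steps of two public data sets, computed anew, with the same pattern of forming, breaking and order-changing bonds between the same elements make up its class.

What sits on the carbon that gives up its hydrogen? C5 is a saturated carbon with four neighbours: H5, N1, the nitrogen of an amino group and the inner nitrogen of a hydrazinyl group. Three of its four neighbours are therefore nitrogen atoms, and H5 is the only hydrogen on C5.

What lies beyond N1? N1 carries one hydrogen of its own and links C5 to a propyl chain. C7 is the methylene carbon of that chain bound directly to N1. C9 is the methylene carbon beyond it, and C9 bears the methyl group at the end of the chain. The reactant holds no ring and, as drawn, no formal charge.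

Which bonds change in the step? C7-C9 breaks, so the propyl chain is cut between its two methylene carbons. C5-H5 breaks, and C9-H5 forms: H5 passes from C5 to C9. Two bonds break and one forms, all in the same step. At the saddle point the reacting atoms C5, N1, C7, C9 and H5 form a ring of five atoms.

What is new in the products? The piece that leaves is ethane, in which C9 now bears the former H5. In the other product C5 has three neighbours, and the nitrogen of the former amino group stands on it by a double bond and bears a positive formal charge. C7 is now a methylene end on N1 with a negative formal charge.

Gas phase, electronic energies, barriers from the minimum at the reactant end of the path; the geometries come from B3LYP-D3(BJ)/def2-SVP. 81.2 kcal/mol at B3LYP/def2-SVP, 80.7 kcal/mol at B3LYP-D3(BJ)/def2-SVP: this step's barrier moves by -0.5 kcal/mol between the two. The 79 steps of its class computed alike show -0.2 kcal/mol in the median for that change, eight of ten between -0.6 kcal/mol and +0.7 kcal/mol: this step lies inside that span. Between B3LYP/def2-SVP and B3LYP-D3(BJ)/def2-SVP the class's median move is small, -0.2 kcal/mol: on a next step of this class computed alike it is the allowance that counts: 0.9 kcal/mol around the barrier at B3LYP/def2-SVP with the median added, as in eight of ten or more of these steps. For this step too the sum came within the allowance: 81.0 kcal/mol, 0.3 kcal/mol from its barrier at B3LYP-D3(BJ)/def2-SVP; taken as it is, the barrier at B3LYP/def2-SVP misses that at B3LYP-D3(BJ)/def2-SVP by 0.5 kcal/mol; this step is itself among the 79 steps counted. B3LYP-D3(BJ)/def2-SVP puts this step's barrier too low: on the same geometries ωB97M-V/def2-TZVP gives 89.2 kcal/mol.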